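Take the structures as drawn: `COc1cccc(-[n:6]2[n:3][n:8][c:9](C)[n:2]2)c1>>COc1cccc([N-:6][N+:2]#[C:9]C)c1.[N:3]#[N:8]`. On the left stands a five-membered ring of four nitrogens and one carbon. N6 carries a phenyl ring with a methoxy group, and C9 carries a methyl group. Going round the ring, N6 and C9 are joined through N2 on one side and through N3 and N8 on the other. On the right, the methyl group is still on C9 and the aryl ring is still on N6. N2 now bears a formal positive charge and N6 a formal negative one, while N3 and N8 have left as a molecule of their own. C9-N8 and N6-N3 break, and C9-N2 and N3-N8 are drawn as triple bonds on the right. As drawn, from left to right, this step is a loss of dinitrogen from a 2,5-disubstituted tetrazole to a nitrile imine.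

What do the drawings leave open? They carry no energy. How high is the barrier, and how far does that number differ from one level to another? A careful reader also asks where the geometries come from. The saddle point and the minima on both sides were optimised at B3LYP-D3(BJ)/def2-SVP, and each other level here is a single point on those geometries. The level is B3LYP-D3(BJ)/def2-SVP in the gas phase and the energies are given in electronic energy, unless something else is named; a barrier is counted from the minimum at the reactant end of the path.

Each level has to be questioned on its own. Stay at the start with the levels whose names begin like the geometry's own. Set against B3LYP-D3(BJ)/def2-SVP, B3LYP/6-31G(d)//B3LYP-D3(BJ)/def2-SVP moves the barrier, counted from the minimum at the reactant end of the path, by 0.7 kcal/mol, which counts as about the same, both in electronic energy in the gas phase. What of the next level under that name? Set against B3LYP-D3(BJ)/def2-SVP, B3LYP-D3(BJ)/def2-TZVP//B3LYP-D3(BJ)/def2-SVP lowers the barrier, counted from the minimum at the reactant end of the path, by 3.4 kcal/mol, both in electronic energy in the gas phase. Now comes another functional altogether, taken with two basis sets in turn. What happens with the first of them? Set against B3LYP-D3(BJ)/def2-SVP, ωB97X-D/6-311+G(d,p)//B3LYP-D3(BJ)/def2-SVP raises the barrier, counted from the minimum at the reactant end of the path, by 7.0 kcal/mol, both in electronic energy in the gas phase. And with the second? Set against B3LYP-D3(BJ)/def2-SVP, ωB97X-D/def2-TZVP//B3LYP-D3(BJ)/def2-SVP raises the barrier, counted from the minimum at the reactant end of the path, by 7.6 kcal/mol, both in electronic energy in the gas phase.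

A shift is still a difference, and the sceptic wants the barriers themselves, level by level. The barrier in electronic energy above the minimum at the reactant end of the path in the gas phase, always with the saddle point and the minima on both sides as optimised at B3LYP-D3(BJ)/def2-SVP, comes to 39.3 kcal/mol at B3LYP-D3(BJ)/def2-SVP, 38.7 kcal/mol at B3LYP/6-31G(d), 36.0 kcal/mol at B3LYP-D3(BJ)/def2-TZVP, 46.4 kcal/mol at ωB97X-D/6-311+G(d,p) and 46.9 kcal/mol at ωB97X-D/def2-TZVP.

The two ends of the path are a question of their own: how far apart do they lie? The calculation arrives at a reaction energy in electronic energy between the minima at the two ends of the path at B3LYP-D3(BJ)/def2-SVP in the gas phase that comes to 18.4 kcal/mol. The next two levels, in the same order, bring a reaction energy in electronic energy between the minima at the two ends of the path at B3LYP/6-31G(d)//B3LYP-D3(BJ)/def2-SVP in the gas phase that comes to 19.6 kcal/mol and a reaction energy in electronic energy between the minima at the two ends of the path at B3LYP-D3(BJ)/def2-TZVP//B3LYP-D3(BJ)/def2-SVP in the gas phase that comes to 12.8 kcal/mol. The remaining two bring a reaction energy in electronic energy between the minima at the two ends of the path at ωB97X-D/6-311+G(d,p)//B3LYP-D3(BJ)/def2-SVP in the gas phase that comes to 21.0 kcal/mol and a reaction energy in electronic energy between the minima at the two ends of the path at ωB97X-D/def2-TZVP//B3LYP-D3(BJ)/def2-SVP in the gas phase that comes to 20.5 kcal/mol.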